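`[N-:9]=[N+:5]=[O:1].C/[CH:4]=[CH:7]/CC#N>>C[C@H:4]1[N:9]=[N:5][O:1][C@@H:7]1CC#N`

`[N-:9]=[N+:5]=[O:1].CCC/[CH:7]=[CH:4]/C>>CCC[C@@H:7]1[O:1][N:5]=[N:9][C@H:4]1C`

Each of the two reactions drawn here, read from left to right, is a 1,3-dipolar cycloaddition of nitrous oxide to an alkene.

Both the cyanomethyl member and the propyl member start from the same molecule, nitrous oxide, a chain of three atoms with N9 and O1 at its ends and N5 at its centre, drawn with a formal negative charge on N9 and a formal positive charge on N5. Its partner in each member is an open-chain alkene with the double bond C7-C4, and C4 carries a methyl group in both. Two bonds form, O1-C7 and N9-C4. O1-N5 drops to a single bond, C7-C4 drops to a single bond, and N9-N5 is drawn double on both sides. The one group that differs stands directly on C7, a reacting atom that takes up the bond to O1: the cyanomethyl member has there a methylene end carrying a cyano group, the propyl member an unbranched chain of three carbons. Each product is a ring of five atoms, in the sequence O1, N5, N9, C4, C7.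

Every barrier below is an electronic energy in the gas phase; two barriers that lie 1.0 kcal/mol or less apart count as too close to call; both members' barriers are counted from the separated molecules; one set of geometries, from B3LYP-D3(BJ)/def2-SVP, serves both levels. At B3LYP-D3(BJ)/def2-SVP the barrier is 24.8 kcal/mol for the cyanomethyl member and 22.9 kcal/mol for the propyl member, a gap of 1.9 kcal/mol with the propyl member as the lower. At B3LYP-D3(BJ)/def2-TZVP, the cyanomethyl member has a barrier of 27.9 kcal/mol and the propyl member one of 25.8 kcal/mol; the propyl member's is the lower by 2.1 kcal/mol. Set against B3LYP-D3(BJ)/def2-SVP, B3LYP-D3(BJ)/def2-TZVP moves the cyanomethyl member's barrier by +3.1 kcal/mol and the propyl member's by +2.9 kcal/mol; the gap, the propyl member's barrier less the cyanomethyl member's, goes from -1.9 kcal/mol to -2.1 kcal/mol: a move of 0.2 kcal/mol. Taking the counted pairs of the class together, 214 pairs of 201 reactions, a single barrier moves by a median of 3.3 kcal/mol, the gap of a pair by a median of 0.2 kcal/mol, signs left aside; eight of ten gaps stay within 0.5 kcal/mol; where the gap is called at B3LYP-D3(BJ)/def2-SVP, in 120 pairs, the order holds at B3LYP-D3(BJ)/def2-TZVP in 111, turns in none and is too close to call in 9; this pair is among those counted. Where a further pair of the class comes in, the gap at B3LYP-D3(BJ)/def2-SVP carries over to B3LYP-D3(BJ)/def2-TZVP as it is, within 0.5 kcal/mol in eight cases of ten; a barrier by itself moves by 3.3 kcal/mol in the median, at least twice as far as a gap (0.2 kcal/mol); none of these numbers says how accurate either level is. This pair's gap moves by 0.2 kcal/mol, within the allowance of 0.5 kcal/mol; the order of the two holds, with the propyl member the lower at B3LYP-D3(BJ)/def2-SVP as at B3LYP-D3(BJ)/def2-TZVP.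

How often such an estimate holds was counted on some computed cases of the class; for further cases it may hold less often.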